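Let us put the bonds up on the board, for `FC(F)[C:7]#[N+:3][S-:9].CO/[CH:2]=[CH:5]/C=O>>CO[C@H:2]1[C:7](C(F)F)=[N:3][S:9][C@@H:5]1C=O`: C7-C2 and S9-C5 are the two that have to form. Nothing in the drawing breaks outright. C2-C5 drops to a single bond, and C7-N3 goes from the triple bond drawn on the left to the double bond drawn on the right.

Now we read the atoms around those bonds. C7 carries the difluoromethyl group, N3 bears the formal positive charge and S9 the formal negative charge. On the alkene, C2 carries the methoxy group and C5 the formyl group. In the product, C2, C7, N3, S9 and C5 make a five-membered ring, and the methoxy and formyl groups stand on neighbouring ring carbons.

The step drawn here, read from left to right, is a 1,3-dipolar cycloaddition of a nitrile sulfide to an alkene.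

Let us turn to the geometry. The saddle point, which has the formyl group s-cis to the reacting C2-C5 double bond, and the minima on both sides were optimised at B3LYP-D3(BJ)/def2-SVP. Every other level here is a single point on those geometries. That leaves us with some open questions. How far does the barrier of this step differ from level to level? How high is it at each one? And what reaction energy belongs to each? We fix one convention for all of this: energies are given in electronic energy at B3LYP-D3(BJ)/def2-SVP in the gas phase, unless something else is named, and a barrier is counted from the separated molecules.

We have two other levels to visit, one basis set after the other, and we begin with the shifts. In electronic energy in the gas phase, the change from B3LYP-D3(BJ)/def2-SVP to M06-2X/6-311+G(d,p)//B3LYP-D3(BJ)/def2-SVP raises the barrier, counted from the separated molecules, by 5.0 kcal/mol. Now we go back to the geometry's own level and make the second move. In electronic energy in the gas phase, the change from B3LYP-D3(BJ)/def2-SVP to M06-2X/def2-TZVP//B3LYP-D3(BJ)/def2-SVP raises the barrier, counted from the separated molecules, by 7.1 kcal/mol.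

So how high is the saddle point itself? For this step we write down a barrier in electronic energy above the separated molecules at B3LYP-D3(BJ)/def2-SVP in the gas phase that comes to 3.9 kcal/mol. Next to it on the board goes a barrier in electronic energy above the separated molecules at M06-2X/6-311+G(d,p)//B3LYP-D3(BJ)/def2-SVP in the gas phase that comes to 8.9 kcal/mol. The third entry is a barrier in electronic energy above the separated molecules at M06-2X/def2-TZVP//B3LYP-D3(BJ)/def2-SVP in the gas phase that comes to 11.0 kcal/mol.

That leaves the two ends of the step, the separate molecules on the left and the closed ring on the right. Between them the calculation gives a reaction energy in electronic energy between the separate, relaxed molecules of the two sides at B3LYP-D3(BJ)/def2-SVP in the gas phase that comes to -39.4 kcal/mol. Beside that entry we place a reaction energy in electronic energy between the separate, relaxed molecules of the two sides at M06-2X/6-311+G(d,p)//B3LYP-D3(BJ)/def2-SVP in the gas phase that comes to -44.2 kcal/mol. The column ends with a reaction energy in electronic energy between the separate, relaxed molecules of the two sides at M06-2X/def2-TZVP//B3LYP-D3(BJ)/def2-SVP in the gas phase that comes to -41.7 kcal/mol.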